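Four bonds change place in `C=C(C[CH:4]=[O:3])[C:9](C)([OH:1])[CH3:8]>>C=C(C[CH:4]([OH:3])[CH3:8])[C:9](C)=[O:1]`. As drawn, the starting molecule carries an aldehyde group and a tertiary alcohol on the two arms of a methylidene carbon; the product carries a secondary alcohol and a methyl ketone. C4-C8 forms and O3-H1 forms, while C8-C9 breaks and O1-H1 breaks. The reacting atoms close a ring of six at the transition state.

In e, and in the order reactant end of the path, transition state, product end, the named atoms bear these IAO charges, at B3LYP-D3(BJ)/def2-SVP: C8 -0.39, -0.55, -0.40; C9 0.24, 0.34, 0.37; O1 -0.56, -0.44, -0.40; H1 0.33, 0.33, 0.33; O3 -0.38, -0.46, -0.56; C4 0.28, 0.21, 0.12.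

C8 is the carbon of the methyl group that leaves the carbinol carbon and ends on the former aldehyde carbon. In the calculation, C8 is more negative at the transition state than at either end of the path: by 0.16 e than at the reactant end, by 0.15 e than at the product end.

O1 is the hydroxyl oxygen of the tertiary alcohol, drawn as the ketone oxygen on the product side. The computed charges show that on the way to the transition state O1 has become more positive by 0.12 e: the largest such shift among the named atoms.

Taken together, the named atoms bear more charge, whatever its sign, at the transition state than at either end of the path.

Once more in the order reactant end of the path, transition state, product end, the bonds that change have these Wiberg orders (IAO basis, at B3LYP-D3(BJ)/def2-SVP): C4-C8 0.00, 0.41, 1.00; O3-H1 0.05, 0.34, 0.79; C8-C9 0.99, 0.35, 0.00; O1-H1 0.82, 0.52, 0.08; C9-O1 0.95, 1.35, 1.79; C4-O3 1.90, 1.47, 0.99.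

C8-C9 ties the migrating methyl group to the carbinol carbon, and O3-H1 is the bond of the aldehyde oxygen to the hydroxyl hydrogen. By the Wiberg orders, among the bonds that form or break the one furthest along at the transition state is C8-C9, which breaks, at 64% of its change in bond order; the one least far along is O3-H1, which forms, at 39%.

Reactant end of the path, transition state, product end: in that order, the sum of the Wiberg orders of the changing bonds that end at one atom: C8 (C4-C8 and C8-C9): 0.99, 0.76, 1.00, the transition state's the lowest of the three; O1 (O1-H1 and C9-O1): 1.77, 1.87, 1.87, the transition state's neither the lowest nor the highest of the three by as much as 0.10.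

Where a labelled atom with two or more changing bonds is more negative at the transition state than at either end of the path, the sum of these bonds' orders is lowest at the transition state, by 0.10 or more against both ends, in 95 of every 100 such atoms in the steps computed for this set as this one was, neither lowest nor highest by that much in 5, and highest in 0; C8 belongs to the 95 with the lowest sum at the transition state.

For this passage of the methyl group and the hydrogen H1 across the ring, the calculation gives a barrier of 69.3 kcal/mol in electronic energy above the minimum at the reactant end of the path at ωB97M-V/def2-TZVP//B3LYP-D3(BJ)/def2-SVP in the gas phase.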